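Take `C[C:6]1=[N+:8]([O-:4])CCC1.C[N:2]=[CH2:5]>>C[C@:6]12CCC[N:8]1[O:4][CH2:5][N:2]2C`: you have to make C6-N2 and O4-C5, and those are the two bonds that form. As drawn, from left to right, this step is a 1,3-dipolar cycloaddition of a nitrone to an imine. What happens to the double bonds as drawn? C6-N8 drops to a single bond, and so does N2-C5, while no bond breaks outright. Now look at what you start with. The nitrone is a five-membered ring of C6, N8 and three methylene carbons. C6 carries a methyl group, N8 carries the formal positive charge, and O4, bonded to N8 alone, carries the formal negative charge. In the imine, N2 carries a methyl group and C5 is a methylene end. Which atom meets which? C6 takes N2, and O4 takes C5. At the saddle point the reacting atoms form a ring of five atoms, and the arrangement is endo: the methyl group on N2 points to the side of N8. What is new in the product? A second five-membered ring, made of C6, N2, C5, O4 and N8, is fused to the old ring at C6 and N8. C6 now bears its methyl group, N2, N8 and a ring carbon, and is drawn as a stereocentre, and both formal charges are gone. Measured from the separated molecules, the two barriers share one level, B3LYP-D3(BJ)/def2-SVP, which also gave geometries and harmonic frequencies; each gas counts as ideal, 1 atm, 298.15 K; in this class two molecules meet at the saddle point. To reach a free energy of activation the electronic barrier is corrected for zero-point energy, for thermal enthalpy and, through minus the temperature times its change, for entropy. This step's barrier: 8.0 kcal/mol in electronic energy, 23.6 kcal/mol in free energy; the correction is +15.6 kcal/mol. Two molecules become one unit at the saddle point, so free motion turns into vibration: the entropy term alone comes to +14.4 kcal/mol. Over 64 counted steps of the class: a median correction of +15.0 kcal/mol, +14.4 kcal/mol to +15.8 kcal/mol for four in five; this step's correction lies inside that range. With 15.0 kcal/mol added, the electronic barrier met the barrier in free energy within 0.8 kcal/mol in at least four of five counted steps; the same serves for a further step of the class. 8.0 kcal/mol plus 15.0 kcal/mol makes 23.0 kcal/mol; computed: 23.6 kcal/mol; the gap, 0.6 kcal/mol, lies inside the margin.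

How often such an estimate holds was counted on some computed cases of the class; for further cases it may hold less often.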